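In `Cl[C:9]1=[CH:8][CH:2]=[CH:6][CH2:11][CH2:10]1.Cl[C:12]#[CH:1]>>Cl[c:9]1[cH:8][cH:2][cH:6][cH:11][cH:10]1.Cl[CH:12]=[CH2:1]`, two bonds have to be made, H11-C1 and H10-C12, and two have to be broken, H11-C11 and C10-H10. As drawn, from left to right, this step is a transfer of two hydrogens from a cyclohexadiene to an alkyne, drawn as one step. Both departing hydrogens stand on the saturated part of the six-membered ring of `Cl[C:9]1=[CH:8][CH:2]=[CH:6][CH2:11][CH2:10]1`, on the neighbouring carbons C11 and C10. Both arrive on the two carbons of the triple bond of `[CH:1]#[C:12]Cl`, the former H11 on C1 and the former H10 on C12. Each partner carries one chlorine, on C9 in the ring and on C12 in the alkyne. The six ring atoms C9, C8, C2, C6, C11 and C10 remain one ring, and C11-C10 gains double-bond character as that ring becomes the ring of `Clc1ccccc1`. On the other partner, the triple bond C1-C12 becomes the double bond of `C=CCl`.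

How high is the saddle point of this step? From which zero is that height counted, and how far does the answer move when the same structures are passed to another level of theory? For what comes next, unless the sentence names something else, read every energy as electronic energy at ωB97M-V/def2-TZVP on geometries from B3LYP-D3(BJ)/def2-SVP in the gas phase and every barrier as measured from the separated molecules. On that count the saddle point carries a 32.8 kcal/mol barrier at ωB97M-V/def2-TZVP//B3LYP-D3(BJ)/def2-SVP in the gas phase, in electronic energy, above the separated molecules.

The separated molecules are one possible zero. The two partners also form a complex, the minimum at the reactant end of the path, and that minimum is a starting point of its own. From there the same saddle point carries a 35.7 kcal/mol barrier at ωB97M-V/def2-TZVP//B3LYP-D3(BJ)/def2-SVP in the gas phase, in electronic energy, above the complex of the two partners. The gap between these two zeros can also be read at the level that supplied the geometries. Counted from the complex of the two partners the barrier in electronic energy at B3LYP-D3(BJ)/def2-SVP in the gas phase is 4.2 kcal/mol higher than counted from the separated molecules. Keep basis-set superposition in mind: with a double-zeta basis, partners that sit close use each other's basis functions, so the complex and the saddle point both come out a few kcal/mol too low relative to the separated molecules.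

The second choice is the level at which the energy of each structure is evaluated. Five levels stand side by side in the calculation. One set of structures, the saddle point and the minima on both sides as optimised at B3LYP-D3(BJ)/def2-SVP, gives a barrier in electronic energy above the separated molecules in the gas phase of 21.7 kcal/mol at B3LYP-D3(BJ)/def2-SVP, 31.5 kcal/mol at M06-2X/6-311+G(d,p), 30.9 kcal/mol at M06-2X/6-31G(d), 29.9 kcal/mol at ωB97X-D/6-311+G(d,p) and 32.8 kcal/mol at ωB97M-V/def2-TZVP. Three of these levels can also be read against the one that supplied the geometries. Set against B3LYP-D3(BJ)/def2-SVP, M06-2X/6-311+G(d,p)//B3LYP-D3(BJ)/def2-SVP raises the barrier, counted from the separated molecules, by 9.8 kcal/mol; both barriers are in electronic energy in the gas phase. With the other basis set on that functional, set against B3LYP-D3(BJ)/def2-SVP, M06-2X/6-31G(d)//B3LYP-D3(BJ)/def2-SVP raises the barrier, counted from the separated molecules, by 9.2 kcal/mol; both barriers are in electronic energy in the gas phase. For the third level of this group, set against B3LYP-D3(BJ)/def2-SVP, ωB97X-D/6-311+G(d,p)//B3LYP-D3(BJ)/def2-SVP raises the barrier, counted from the separated molecules, by 8.2 kcal/mol; both barriers are in electronic energy in the gas phase.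

Where does the step lead, once both hydrogens have moved? The step has a -56.5 kcal/mol reaction energy at ωB97M-V/def2-TZVP//B3LYP-D3(BJ)/def2-SVP in the gas phase, in electronic energy, between the minima at the two ends of the path. The path also has a -60.4 kcal/mol reaction energy at B3LYP-D3(BJ)/def2-SVP in the gas phase, in electronic energy, between the minima at the two ends of the path.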